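`CC(=O)[CH:3]=[N+:9]=[N-:5].c1cc(C[C:2]#[CH:1])co1>>CC(=O)[C@@H:3]1[N:9]=[N:5][C:2](Cc2ccoc2)=[CH:1]1`

`C[CH:3]=[N+:9]=[N-:5].c1cc(C[C:2]#[CH:1])co1>>C[C@@H:3]1[N:9]=[N:5][C:2](Cc2ccoc2)=[CH:1]1`

Taken from left to right as drawn, each of the two reactions is a 1,3-dipolar cycloaddition of a diazo compound to an alkyne.

The acetyl member and the methyl member share one alkyne, with its terminal carbon C1 and its inner carbon C2, and C2 carries a furan ring through a methylene group. Both also bring a diazo carbon, C3, joined to N9 and through it to N5. On the left-hand side of each reaction stand two separate molecules: the alkyne and the diazo compound, which has a positive formal charge on N9 and a negative one on N5. On the right-hand side stands one molecule, with a five-membered ring of C3, N9, N5, C2 and C1 and no formal charges. The right-hand side has two bonds that the left-hand side lacks: C3-C1 and N5-C2. No bond is gone altogether from the drawing. C3-N9 drops to a single bond, and the triple bond C1-C2 is drawn as a double bond in the ring. The one group changed is the group on C3: acetyl in the acetyl member, methyl in the methyl member. On both sides of each reaction it stands directly on C3, an atom whose bonds change, and on the right-hand side it is a substituent on the ring.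

Only the level changes; the reaction energies stay electronic and in the gas phase; lower means further towards the negative; at 1.0 kcal/mol or less apart, two reaction energies are too close to call; the same structures, those optimised at B3LYP-D3(BJ)/def2-SVP, are used at both levels; a reaction energy is, for both members, the difference between the separate, relaxed molecules of the two sides, left-hand side subtracted from right-hand side.

At B3LYP-D3(BJ)/def2-SVP the reaction energy of the acetyl member is -48.6 kcal/mol and that of the methyl member -58.1 kcal/mol; the methyl member's reaction energy is the lower of the two, by 9.5 kcal/mol.

The acetyl member's reaction energy at ωB97M-V/def2-TZVP amounts to -51.3 kcal/mol, the methyl member's to -60.9 kcal/mol; the difference comes to 9.6 kcal/mol, and the lower value belongs to the methyl member.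

On paper, the methyl member's reaction forwards and the acetyl member's backwards add up to an exchange, whose energy is the methyl member's reaction energy less the acetyl member's.

The step from B3LYP-D3(BJ)/def2-SVP to ωB97M-V/def2-TZVP changes the reaction energy of the acetyl member by -2.7 kcal/mol and that of the methyl member by -2.8 kcal/mol; with its sign, the difference is -9.5 kcal/mol before and -9.6 kcal/mol after the change, 0.1 kcal/mol apart.

The count for this class covers 566 pairs built from 491 reactions: 0.5 kcal/mol is the median size of a difference's change, 2.5 kcal/mol that of a reaction energy's shift; in eight pairs out of ten the change is 1.4 kcal/mol or less; ranking is possible at B3LYP-D3(BJ)/def2-SVP for 448 pairs: at ωB97M-V/def2-TZVP the ranking comes out the same in 405, opposite in 11, too close to call in 32; the pairs counted for the class include this pair.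

On a further pair from this class, take the difference as it stands at B3LYP-D3(BJ)/def2-SVP and use that value at ωB97M-V/def2-TZVP: eight pairs out of ten stay within 1.4 kcal/mol; the lower member stays the lower in 405 of 448 pairs that can be ranked; a difference changes by 0.5 kcal/mol in the median, a reaction energy on its own shifts by 2.5 kcal/mol: at least twice as much; agreement between the two settings is counted; the accuracy of either level is a separate matter.

Held against that rule, this pair's difference changes by 0.1 kcal/mol, within the rule's 1.4 kcal/mol; and the methyl member keeps the lower reaction energy from B3LYP-D3(BJ)/def2-SVP to ωB97M-V/def2-TZVP.

How often such an estimate holds was counted on some computed cases of the class; for further cases it may hold less often.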